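At the reactant end of the path every bond stands as drawn, and the molecule is an open chain: `C[C:9](/[CH:4]=[C:3](/c1ccccc1F)[CH:5]=[CH2:8])=[C:1]=O>>C[C:9]1=[CH:4][C:3](c2ccccc2F)=[CH:5][CH2:8][C:1]1=O`.

As drawn, from left to right, this step is a six-electron ring closure of a dienylketene to a cyclohexa-2,4-dienone.

Which atoms make up the chain? The ketene carbon C1 carries the oxygen by a double bond and is joined by another double bond to C9. C9 is joined by a single bond to C4, C4 by a double bond to C3, C3 by a single bond to C5, and C5 by a double bond to C8, the methylene end. Six carbons thus run in a row: C1, C9, C4, C3, C5 and C8.

What does each of these atoms bear? C1 bears the oxygen and its one carbon neighbour, C9. C9 bears a methyl group. C4 bears one hydrogen. C3 bears a fluorophenyl group, with the fluorine on the ring carbon next to the one bound to C3. C5 bears one hydrogen, and C8 bears two. Neither end of the chain, C1 or C8, bears a carbon group beyond the chain itself; the methyl group sits one atom in from C1, and the fluorophenyl group two atoms in from C8.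

Which bond is new? The two ends of the chain are joined: C1-C8 forms, and it is the one new bond of the step. None breaks, no atom leaves and none is gained.

What becomes of the rest of the chain? C1-C9 drops to a single bond, C9-C4 rises to a double bond, C4-C3 drops to a single bond, C3-C5 rises to a double bond, and C5-C8 drops to a single bond. The carbon-oxygen double bond stands on both sides of the arrow.

What stands at the product end? The six carbons now form a six-membered ring. C1 is a ketone carbon, flanked by C9 and C8. C8 is a ring methylene, bound to C5 and C1, with its two hydrogens. C9 keeps its methyl group, right beside the ketone carbon. C3 keeps the fluorophenyl group, which stays outside the new ring, and C4 and C5 each keep their hydrogen.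

Energies are electronic, at B3LYP-D3(BJ)/def2-SVP in the gas phase, counted from the minimum at the reactant end of the path; how far a bond has come means the share made of its change in Wiberg bond order between the path's two ends.

This step's barrier is 6.0 kcal/mol and its reaction energy -33.6 kcal/mol.

The saddle point in numbers: C1-C8 2.23 Å (bond order 0.26).

The forming bond has come 25% of its way at the saddle point; the 118 steps of its class computed alike show a median of 27%, eight of ten between 25% and 29%: this step lies at the lower edge of that span, within a point of its end.

These steps split at their median reaction energy, -28.6 kcal/mol: the more downhill half has its saddle points at a median of 26%, the other half at 28%: in this class the bonds have come less far at the saddle points of the more downhill steps; this step is of the more downhill half.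

Three classes, computed alike and ordered by their median reaction energies, each with that median and, behind it, the median of how far the bonds have come at its saddle points: a 1,3-dipolar cycloaddition of a nitrile sulfide to an alkene, 662 steps: -34.8 kcal/mol, 27%; this step's class, 118 steps: -28.6 kcal/mol, 27%; a four-electron ring opening of a 1-azetine, 329 steps: -6.0 kcal/mol, 47%.

In this step's class the bonds have come within 2 points of the class's median in eight of ten or more of the steps: so much to allow for on a next step of the class; less far the more downhill that next step is. At the more reliable ωB97M-V/def2-TZVP the median reaction energy for the 1,3-dipolar cycloaddition of a nitrile sulfide to an alkene would be about -45 kcal/mol in place of -34.8 kcal/mol.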